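The bonds to make and break can be read off the drawing: `Fc1ccc(/[N:1]=[CH:2]/c2cccn2Nc2ccncc2)cc1.O=[C:4]([C@@H]1CCC[N:11]1[C:7]1=[CH:3]CCCC1)[OH:5]>>O=[C:4]([C@@H]1CCC/[N+:11]1=[C:7]1/CCCC[C@H:3]1[C@@H:2](c1cccn1Nc1ccncc1)[NH:1]c1ccc(F)cc1)[O-:5]`. C2-C3 forms between the imine carbon and a ring carbon of the enamine, N1-H5 forms, and H5-O5 breaks. In the reactants H5 sits on O5 of the proline acid group; in the product it sits on N1, the nitrogen that carries the fluorophenyl ring. C7-C3 turns into a single bond, N1-C2 becomes a single bond, and N11-C7 becomes double. The product carries a formal plus charge on N11 and a formal minus charge on O5. The drawing shows an addition of a proline enamine to an imine.

How high is the barrier of this step? Ask a colleague, and the reply begins with two questions of its own. Which kind of energy? Counted from where?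

For the numbers here, the measure is gas-phase electronic energy, from the separated molecules, if nothing else is said. The origin of both geometries and energies is OrbMol v2, which is a neural network potential. On those terms the step has a barrier that comes to 3.2 kcal/mol above the separate molecules, in electronic energy. A single initial conformer stands behind the barrier.

Electronic energy is the bare opening entry of the ledger, and the next entry on these books is free energy. Treating low modes after Grimme means giving each vibration an entropy between that of a harmonic oscillator and that of a free rotor, closer to the rotor the softer the vibration, while zero-point energy and enthalpy stay harmonic. The barrier from the isolated molecules goes up by 17.4 kcal/mol as free energy (298 K and 1 atm, low modes after Grimme) takes the place of electronic energy. That leaves the step with a barrier that comes to 20.6 kcal/mol above the separated molecules, in free energy.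

Now the other question: where does the count begin? The two molecules can be taken apart from each other, or as a pair resting against each other. Counting from the complex of both partners instead of the separated molecules adds 15.7 kcal/mol to the electronic barrier. Read from that second zero, this step has a barrier that comes to 18.9 kcal/mol above the complex of both partners, in electronic energy. The saddle point also carries a barrier that comes to 20.6 kcal/mol above the two partners' complex, in free energy.

And what of the product side? This step has a reaction energy of 3.0 kcal/mol between the path's two minima (a count that starts at the reactant complex), in electronic energy. The potential was fitted to ωB97M-V/def2-TZVPD. To agree with DFT on like steps, the energy of the saddle point was lowered by three tenths of a kcal/mol. Zero-point energy is not part of the electronic energies, and a hydrogen moves in this step.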